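Start with what you can read off the left side of the drawing: `COC(=O)Cc1cccc[n:5]1.C[C:2](=[O:3])[O:4][OH:7]>>COC(=O)Cc1cccc[n+:5]1[O-:7].C[C:2]([OH:3])=[O:4]`. One molecule is a pyridine, and the ring carbon bonded to N5 carries a methylene group that leads to a methyl ester. The other is a peracid: its end oxygen O7 bears H7 and is bonded to O4, and O4 is bonded to the carbonyl carbon C2, which carries a methyl group and the doubly bonded O3. The step drawn here, read from left to right, is an oxidation of a pyridine at nitrogen to its N-oxide by a peracid.

What stands on the right side? You again have two molecules: `COC(=O)Cc1cccc[n+:5]1[O-:7]`, the N-oxide of that pyridine, and `C[C:2](=[O:4])[OH:3]`, acetic acid. Which bonds are new? N5-O7 forms, and H7-O3 forms. Which are gone? O7-H7 breaks, and O7-O4 breaks. Where do the two oxygens of the peroxide link end up? O7 stands in the N-oxide, and O4 stands in the acid. What are the formal charges? N5 is drawn with a positive charge and O7 with a negative one, on neighbouring atoms of a molecule that is neutral as a whole; nothing on the left side bears a formal charge. And at C2? C2-O3 drops to a single bond, with O3 now bearing the former H7, and O4-C2 rises to a double bond.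

The class is one in which two molecules become two others; the two reaction energies told here are taken between the separate, relaxed molecules of the two sides, as the product side's energy less the reactant side's; the geometries, the harmonic frequencies and the energies all come from one level, B3LYP-D3(BJ)/def2-SVP in the gas phase; each species counts as an ideal gas at 1 atm, 298.15 K. This step's reaction energy: -28.5 kcal/mol in electronic energy, -26.0 kcal/mol in free energy; the correction is +2.5 kcal/mol. By itself the entropy term is +1.9 kcal/mol: no molecule is gained or lost, so little free motion is traded for vibration or back; the rest of the correction, +0.6 kcal/mol, is zero-point energy and thermal enthalpy. Class aside, over 2,071 computed steps in which two molecules become two others, none larger than 23 non-hydrogen atoms, the corrections centre on a median of +1.9 kcal/mol, with four in five between +0.1 kcal/mol and +3.7 kcal/mol; for a similar step of a class not counted here: add 1.9 kcal/mol to its electronic reaction energy; margin 1.8 kcal/mol. A step run backwards has the opposite correction, though, so that estimate holds only for steps like those counted. Set apart as this class, 58 counted steps show a median correction of +1.0 kcal/mol, with +0.8 kcal/mol to +1.7 kcal/mol for four in five; the step told here stands over that range. The reaction energy in free energy of a further step of this class is estimated by its electronic reaction energy plus 1.0 kcal/mol, the margin being 0.7 kcal/mol, that range's farthest reach from its median; both margins are on the correction between the two kinds of energy, neither on the level's own error. On this step the coarser rule gives -26.6 kcal/mol against -26.0 kcal/mol computed: 0.6 kcal/mol apart, inside the coarser rule's margin of 1.8 kcal/mol. The class's rule yields -28.5 kcal/mol plus 1.0 kcal/mol, that is -27.5 kcal/mol, and leaves 1.5 kcal/mol to the computed -26.0 kcal/mol: outside the class's margin of 0.7 kcal/mol; on this step the rule by the count of molecules is the closer of the two.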